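In `Brc1ccc([C:8]#[N+:7][S-:6])cc1.CC(C)(C)[C:3]#[CH:1]>>CC(C)(C)[c:3]1[s:6][n:7][c:8](-c2ccc(Br)cc2)[cH:1]1`, which bonds have to be made and broken, and what barrier does this step carry? The bonds to be made are C8-C1 and S6-C3; the bonds to be reduced in order, short of breaking, are C8-N7 and C1-C3. The step drawn here, read from left to right, is a 1,3-dipolar cycloaddition of a nitrile sulfide to an alkyne.

The nitrile sulfide is a chain of three atoms, C8, N7 and S6, with a triple bond drawn between C8 and N7 and a single bond drawn between N7 and S6. N7 carries the formal positive charge and S6 the formal negative charge. S6 has N7 as its one bonded neighbour, and N7 has C8 and S6 as its two. C8 bears a benzene ring, and that ring carries a bromine atom at the position para to C8.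

The alkyne is terminal, with a triple bond drawn between C1 and C3. C1 bears one hydrogen atom, and C3 bears a tert-butyl group.

The labels pair the ends of the two molecules: the carbon end of the nitrile sulfide, C8, joins the hydrogen-bearing alkyne carbon, C1, and the sulfur end, S6, joins C3, the alkyne carbon with the tert-butyl group. The nitrogen-sulfur bond stands on both sides of the arrow. The product has one new five-membered ring, made up of S6, N7, C8, C1 and C3, in which C3 bears the tert-butyl group, C1 its hydrogen and C8 the bromophenyl ring.

Both barriers are electronic energies in the gas phase, counted from the separated molecules, on geometries from B3LYP-D3(BJ)/def2-SVP. The barrier of this step: 12.9 kcal/mol at M06-2X/def2-TZVP; 11.1 kcal/mol at ωB97M-V/def2-TZVP; the move, -1.8 kcal/mol. The 298 steps of its class computed alike show -1.8 kcal/mol in the median for that change, eight of ten between -2.5 kcal/mol and -1.2 kcal/mol: this step lies inside that span. For a next step of this class computed alike: add the class's median to the barrier at M06-2X/def2-TZVP and allow for 0.7 kcal/mol: so near the sum came to the barrier at ωB97M-V/def2-TZVP in eight of ten or more of these steps. For this step the sum is 11.1 kcal/mol and the barrier at ωB97M-V/def2-TZVP 11.1 kcal/mol: 0.0 kcal/mol apart, within the allowance.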